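Take a look at the ring before anything else. In `C[c:7]1[nH][c:9](O)[cH:1][c:6]1N` you have a five-membered ring with one nitrogen, and that nitrogen carries its own hydrogen. On either side of it sit the two carbons that are going to bond to each other: C7 with a methyl group and C9 with a hydroxy group. C1 stands next to C9 and carries a hydrogen. C6 stands between C1 and C7, and that is the one place where the members part company.

What happens to this ring? Look at the whole step, `C[c:7]1[nH][c:9](O)[cH:1][c:6]1N>>C[C:7]12N[C:9]1(O)[CH:1]=[C:6]2N`. C9-C7 closes as a new bond across the ring, and no bond breaks. C9-C1 drops to a single bond, C6-C1 rises to a double bond, and C7-C6 drops to a single bond. Now read the product, `C[C:7]12N[C:9]1(O)[CH:1]=[C:6]2N`. You find a three-membered ring of C7, the nitrogen and C9, fused to a four-membered ring of C7, C9, C1 and C6. The same bonds change in all four members.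

So what differs? Only the group on C6, and you can see that C6 is bonded directly to C7, one of the two carbons of the new bond. Everything else stays fixed from member to member: the methyl group on C7, the hydroxy group on C9, the hydrogen on C1 and the ring nitrogen. You can sort the members as drawn. The amino member, `C[c:7]1[nH][c:9](O)[cH:1][c:6]1N`, joins its group to C6 through nitrogen, and the hydroxy member, `Cc1[nH]c(O)cc1O`, joins its group through oxygen. The methyl member, `Cc1cc(O)[nH]c1C`, joins its group through carbon. The hydrogen member, `Cc1ccc(O)[nH]1`, has just a hydrogen there.

That leaves you with three open questions. How high is the climb for each member? Does the energy of the whole step move along with that climb? And what do you find at the transition state itself?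

One convention comes in before the first energy: unless something else is named, an energy here is an electronic energy at ωB97M-V/def2-TZVP on geometries from B3LYP-D3(BJ)/def2-SVP in the gas phase, and a barrier is counted from the minimum at the reactant end of the path. Now the climb. In the calculation, in rising order of the barrier in electronic energy above the minimum at the reactant end of the path at ωB97M-V/def2-TZVP//B3LYP-D3(BJ)/def2-SVP in the gas phase: the amino member, 80.9 kcal/mol, and the hydroxy member, 81.6 kcal/mol, about the same; the methyl member, 91.9 kcal/mol; the hydrogen member, 95.8 kcal/mol. Across the four members, the climb covers a range of 14.9 kcal/mol between the lowest and the highest value of the barrier in electronic energy above the minimum at the reactant end of the path at ωB97M-V/def2-TZVP//B3LYP-D3(BJ)/def2-SVP in the gas phase in the series.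

Next, look at the two ends of each path. Each one starts at a five-membered ring and ends at the fused pair of rings you just drew, and you can ask what that whole change costs in each member. Computed from end to end, in rising order of the reaction energy in electronic energy between the minima at the two ends of the path at ωB97M-V/def2-TZVP//B3LYP-D3(BJ)/def2-SVP in the gas phase: the amino member, 62.5 kcal/mol; the hydroxy member, 64.5 kcal/mol; the methyl member, 69.3 kcal/mol; the hydrogen member, 73.1 kcal/mol. Does the reaction energy go along with the barrier here?

Among the four members, in every pair that differs in both, the lower barrier in electronic energy above the minimum at the reactant end of the path at ωB97M-V/def2-TZVP//B3LYP-D3(BJ)/def2-SVP in the gas phase goes with the lower reaction energy between the minima at the two ends of the path.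

Now turn to the transition state itself. Bond orders are Wiberg bond orders in the IAO basis and charges are IAO charges, at B3LYP-D3(BJ)/def2-SVP. How far has the new bond come there? C9-C7 has covered 39% of the way to its product bond order at the transition state of the amino member, and C9-C7 has covered 39% of the way to its product bond order at the transition state of the methyl member. For the other two, C9-C7 has covered 41% of the way to its product bond order at the transition state of the hydrogen member, and C9-C7 has covered 39% of the way to its product bond order at the transition state of the hydroxy member. And where does each transition state stand on its path? The transition state of the hydrogen member is central, and the transition state of the methyl member is early. Of the remaining two, the transition state of the amino member is early, and the transition state of the hydroxy member is early.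

The new bond has two ends, and you can ask what charge each one carries. Start with C9, the carbon with the hydroxy group. The optimised structures carry 0.43 e on C9 at the transition state of the amino member and 0.43 e on C9 at the transition state of the methyl member. The other two carry 0.43 e on C9 at the transition state of the hydrogen member and 0.43 e on C9 at the transition state of the hydroxy member.

Next comes C7, the carbon with the methyl group, bonded directly to C6. Here the calculation has -0.11 e on C7 at the transition state of the amino member and -0.05 e on C7 at the transition state of the methyl member. For the other two you find -0.03 e on C7 at the transition state of the hydrogen member and -0.13 e on C7 at the transition state of the hydroxy member. Does the charge on C7 at the transition state go along with the barrier here?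

Among the four members, in every pair that differs in both, the lower barrier in electronic energy above the minimum at the reactant end of the path at ωB97M-V/def2-TZVP//B3LYP-D3(BJ)/def2-SVP in the gas phase goes with the more negative charge on C7 at the transition state; in one further pair the barrier differs though that charge does not.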